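Which bonds change in the step `CO[B:8](OC)[C@H:1]1[CH:3]=[CH:6][C:4](c2ccoc2)=[CH:2]1>>CO[B:8](OC)[C@@H:3]1[CH:1]=[CH:2][C:4](c2ccoc2)=[CH:6]1`, and how high is its barrier? B8-C3 has to form and B8-C1 has to break. As drawn, from left to right, this step is a [1,5]-sigmatropic shift of a boryl group around a cyclopentadiene ring. The two sides of this step are mirror images of one molecule, which a drawing without stereo marks does not show: the step is degenerate. The reactant is a five-membered carbon ring, C1, C3, C6, C4 and C2 in that order, closed by a bond from C2 back to C1. C1 is its one saturated ring atom and a stereocentre as drawn; it bears a hydrogen and the boron B8. B8 has three bonds, to C1 and to the oxygens of two methoxy groups. The ring double bonds as drawn are C3-C6 and C4-C2. C3 and C1 are direct ring neighbours, and C3, the carbon that takes up the boron, bears one hydrogen, as do C6 and C2. C4, the ring atom bonded to neither C1 nor C3, has no hydrogen and bears a furan ring, joined through a furan carbon one atom removed from the furan oxygen. In the product C3 is the saturated ring atom, with its hydrogen and the dimethoxyboryl group, and C1 is a doubly bonded carbon with one hydrogen. C1-C2 and C6-C4 rise to double bonds, and C3-C6 and C4-C2 drop to single bonds. Gas phase, electronic energies, barriers from the reactant at its lowest located minimum; the geometries come from B3LYP-D3(BJ)/def2-SVP. The barrier of this step: 14.1 kcal/mol at M06-2X/def2-TZVP; 15.5 kcal/mol at ωB97M-V/def2-TZVP; the move, +1.4 kcal/mol. Its class, 61 steps computed alike, has a median of +0.7 kcal/mol for that change, with eight of ten from 0.0 kcal/mol to +1.3 kcal/mol: this step lies over the upper end of that span. The rule to carry over to a next step of this class computed alike: barrier at M06-2X/def2-TZVP plus the class's median gives the barrier at ωB97M-V/def2-TZVP, within 0.7 kcal/mol for eight of ten or more of the steps counted. This step itself: 14.1 kcal/mol at M06-2X/def2-TZVP against 15.5 kcal/mol at ωB97M-V/def2-TZVP, 1.4 kcal/mol apart; with the median added 14.8 kcal/mol, 0.7 kcal/mol apart: within the allowance; the allowance is the greater distance from the median to an end of the span, so a step past the end nearer the median may still lie within it. None of the 61 steps counted is this step.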